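Same starting structures, two ways to join them: `O=[C:8]=[C:6](F)F` and `FC(F)[C:7]#[C:4]C(F)(F)F`. In the ketene, C8 is the carbonyl carbon and C6 carries both fluorines. In the alkyne, C7 carries the difluoromethyl group and C4 carries the trifluoromethyl group. In the path names, C4 is the heavier-group carbon and C7 is the lighter-group carbon.

What differs is which alkyne carbon ends up on which ketene carbon. The heavier-group carbon to carbonyl carbon path is `O=[C:8]=[C:6](F)F.FC(F)[C:7]#[C:4]C(F)(F)F>>O=[C:8]1[C:6](F)(F)[C:7](C(F)F)=[C:4]1C(F)(F)F`: here C6-C7 forms and C8-C4 forms. The lighter-group carbon to carbonyl carbon path is `O=[C:8]=[C:6](F)F.FC(F)[C:7]#[C:4]C(F)(F)F>>O=[C:8]1[C:6](F)(F)[C:4](C(F)(F)F)=[C:7]1C(F)F`: here C6-C4 forms and C8-C7 forms. Two bonds form on each path. Each drawn product holds a four-membered ring. On both paths C6-C8 drops to a single bond, and C4-C7 goes from triple to double as drawn. In the product of the heavier-group carbon to carbonyl carbon path, the trifluoromethyl group sits on the ring carbon bonded to C8 and the difluoromethyl group sits on the ring carbon bonded to C6. In the other product those two places are swapped.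

Bond-order talk in these notes uses one convention: the bond orders are of Wiberg's kind, in the IAO basis, at B3LYP-D3(BJ)/def2-SVP.

Open questions. How long are the new bonds at each transition state, and how far have they come? Within each path, which of the two new bonds has come further? How high is each barrier, and how far apart do the two barriers lie? What about the reaction energies of the two products?

Now the paths, one at a time, up to the saddle point. The optimised structure has 2.83 Å for C6-C7 and 1.98 Å for C8-C4 at the transition state of the heavier-group carbon to carbonyl carbon path. C6-C7 has made 11% of its change in bond order, and C8-C4 has made 33% of its change in bond order.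

Now the other path, taken the same way. Its saddle point shows 2.82 Å for C6-C4 and 1.97 Å for C8-C7 at the transition state of the lighter-group carbon to carbonyl carbon path. C6-C4 has made 10% of its change in bond order, and C8-C7 has made 33% of its change in bond order.

Next, the heights. Here the level is ωB97M-V/def2-TZVP//B3LYP-D3(BJ)/def2-SVP in the gas phase, energies are told in electronic energy and a barrier is measured from the separated molecules, save where something else is named. In the calculation, the barrier in electronic energy above the separated molecules at ωB97M-V/def2-TZVP//B3LYP-D3(BJ)/def2-SVP in the gas phase on the lighter-group carbon to carbonyl carbon path, 12.6 kcal/mol, and that on the heavier-group carbon to carbonyl carbon path, 13.2 kcal/mol, are about the same. As for the spacing, the barrier in electronic energy above the separated molecules at ωB97M-V/def2-TZVP//B3LYP-D3(BJ)/def2-SVP in the gas phase of the heavier-group carbon to carbonyl carbon path and that of the lighter-group carbon to carbonyl carbon path lie 0.6 kcal/mol apart, which counts as about the same. For the verdict on the fork, the lighter-group carbon to carbonyl carbon path and the heavier-group carbon to carbonyl carbon path lie too close to name a winner.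

Back to the saddle points, one question at a time. Within each one, which new bond stands further along? C8-C4 is further along than C6-C7 at the transition state of the heavier-group carbon to carbonyl carbon path. On the other path, at the transition state of the lighter-group carbon to carbonyl carbon path, C6-C4 is less advanced than C8-C7.

Where do the saddle points stand along their paths? The transition state is early in both paths.

And the two sides of the reaction, ketene and alkyne against each ring product? The reaction energy in electronic energy between the separate, relaxed molecules of the two sides at ωB97M-V/def2-TZVP//B3LYP-D3(BJ)/def2-SVP in the gas phase on the lighter-group carbon to carbonyl carbon path, -73.0 kcal/mol, and that on the heavier-group carbon to carbonyl carbon path, -73.7 kcal/mol, are about the same.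

Last note for later, the pair of barriers once more, from the calculation that gave the geometries: the barrier in electronic energy above the separated molecules at B3LYP-D3(BJ)/def2-SVP in the gas phase on the lighter-group carbon to carbonyl carbon path, 6.9 kcal/mol, and that on the heavier-group carbon to carbonyl carbon path, 6.9 kcal/mol, are about the same.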